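`CO[C:9]1=[C:6](C(F)(F)F)[CH2:4][C:3](=O)[O:8][CH2:5]1`

Let us start with what is on the board. We have a six-membered ring with an ester group built into it. A methoxy group sits on C9 and a trifluoromethyl group sits on C6, and those two carbons share the ring's double bond. C4 is a methylene carbon bonded to the carbonyl carbon C3, and C5 is a methylene carbon bonded to the ester oxygen O8.

The step we want to think through is `CO[C:9]1=[C:6](C(F)(F)F)[CH2:4][C:3](=O)[O:8][CH2:5]1>>CO[C:9]([C:6](C(F)(F)F)=[CH2:4])=[CH2:5].O=[C:3]=[O:8]`.

As drawn, from left to right, this step is a retro-hetero-Diels-Alder loss of carbon dioxide from a 3,6-dihydro-2-pyranone to a diene.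

We can read the changes off the drawing: C4-C3 breaks, C5-O8 breaks, C4-C6 rises to a double bond, C9-C5 rises to a double bond, O8-C3 rises to a double bond, and C6-C9 drops to a single bond.

What should that cost? The forecaster reasoned that two bonds would have to stretch substantially before the diene and the carbon dioxide could compensate. It judged that the two substituents would matter less than this stretching. For the overall balance, it expected carbon dioxide to be very stable and the diene to gain conjugation. It also expected the ester's lost stabilisation and a twisted diene to count against them. The forecaster concluded that the step would run moderately downhill.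

Before any number, we fix the convention: unless something else is named, an energy here is an electronic energy at ωB97M-V/def2-TZVP on geometries from B3LYP-D3(BJ)/def2-SVP in the gas phase, and a barrier is counted from the reactant at its lowest located minimum. For this saddle point the calculation gives a 49.7 kcal/mol barrier in electronic energy above the reactant at its lowest located minimum at ωB97M-V/def2-TZVP//B3LYP-D3(BJ)/def2-SVP in the gas phase. The blind forecast of 42.0 kcal/mol for the barrier in electronic energy above the reactant at its lowest located minimum at ωB97M-V/def2-TZVP//B3LYP-D3(BJ)/def2-SVP in the gas phase lies 7.7 kcal/mol under the calculated value.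

The path also has a starting point of its own. From there we write down a 49.7 kcal/mol barrier in electronic energy above the minimum at the reactant end of the path at ωB97M-V/def2-TZVP//B3LYP-D3(BJ)/def2-SVP in the gas phase.

Now we keep the structures and change the method. Keeping the structures of the saddle point and of the minima on both sides as B3LYP-D3(BJ)/def2-SVP gave them, the barrier in electronic energy above the reactant at its lowest located minimum in the gas phase is 43.0 kcal/mol at B3LYP-D3(BJ)/def2-SVP, 42.6 kcal/mol at B3LYP/6-31G(d), 50.3 kcal/mol at M06-2X/6-311+G(d,p), 52.0 kcal/mol at M06-2X/6-31G(d) and 49.7 kcal/mol at ωB97M-V/def2-TZVP. We can also write each shift on a line of its own. Going from B3LYP-D3(BJ)/def2-SVP to B3LYP/6-31G(d)//B3LYP-D3(BJ)/def2-SVP, in electronic energy in the gas phase, moves the barrier, counted from the reactant at its lowest located minimum, by 0.4 kcal/mol, which counts as about the same. Next on the board, going from B3LYP-D3(BJ)/def2-SVP to M06-2X/6-311+G(d,p)//B3LYP-D3(BJ)/def2-SVP, in electronic energy in the gas phase, raises the barrier, counted from the reactant at its lowest located minimum, by 7.2 kcal/mol. And on the line below it, going from B3LYP-D3(BJ)/def2-SVP to M06-2X/6-31G(d)//B3LYP-D3(BJ)/def2-SVP, in electronic energy in the gas phase, raises the barrier, counted from the reactant at its lowest located minimum, by 9.0 kcal/mol.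

Where does the step lead? The path closes with a reaction energy of -5.0 kcal/mol in electronic energy between the minima at the two ends of the path at ωB97M-V/def2-TZVP//B3LYP-D3(BJ)/def2-SVP in the gas phase. Beside it we note a reaction energy of -5.0 kcal/mol in electronic energy between the minima at the two ends of the path at B3LYP-D3(BJ)/def2-SVP in the gas phase. The final entry for this step is a reaction energy of -4.3 kcal/mol in electronic energy between the separate, relaxed molecules of the two sides at ωB97M-V/def2-TZVP//B3LYP-D3(BJ)/def2-SVP in the gas phase. The blind forecast of -8.0 kcal/mol for the reaction energy in electronic energy between the separate, relaxed molecules of the two sides at ωB97M-V/def2-TZVP//B3LYP-D3(BJ)/def2-SVP in the gas phase lies 3.7 kcal/mol under the calculated value.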